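Both reactants are four-membered rings that hold a carbonyl group: `N#Cc1cccc([C@:4]2(C(F)(F)F)[CH2:1][C:3](=O)[O:5]2)c1` and `CC(=O)OC[C@:4]1(C(F)(F)F)[CH2:1][C:3](=O)[O:5]1`. In each ring C4 carries a trifluoromethyl group and is bonded to O5 and C1, while C3 is the carbonyl carbon between C1 and O5. The two molecules differ in the second group on C4, a 3-cyanophenyl group in the one and an acetoxymethyl group in the other. The fragmentation is written `N#Cc1cccc([C@:4]2(C(F)(F)F)[CH2:1][C:3](=O)[O:5]2)c1>>N#Cc1cccc([C:4](C(F)(F)F)=[O:5])c1.O=[C:3]=[CH2:1]` for the 3-cyanophenyl member and `CC(=O)OC[C@:4]1(C(F)(F)F)[CH2:1][C:3](=O)[O:5]1>>CC(=O)OC[C:4](C(F)(F)F)=[O:5].O=[C:3]=[CH2:1]` for the acetoxymethyl member. C1-C4 and O5-C3 break, C1-C3 rises to a double bond in the ketene, and C4-O5 rises to a double bond in the ketone. The varied group stands directly on C4, an atom that loses its bond to C1.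

The forecaster pictured positive charge building on C4 as the ring opens. The forecaster thought that the barrier would depend on how well the group on C4 supports that charge. From the structures one would expect the aryl ring to share the charge and to conjugate with the forming carbonyl. It reasoned that the meta cyano group would dampen this help only partly. The forecaster argued that the acetoxymethyl group would offer no such conjugation and would pull electron density away from C4. The forecaster expected the 3-cyanophenyl member to have the lower barrier, by a noticeable gap.

Energies are given in electronic energy at ωB97M-V/def2-TZVP//B3LYP-D3(BJ)/def2-SVP in the gas phase, unless something else is named, and a barrier is counted from the reactant at its lowest located minimum. On the direction of the effect, the blind forecast that the 3-cyanophenyl member would have the lower barrier does not hold: the barrier in electronic energy above the reactant at its lowest located minimum at ωB97M-V/def2-TZVP//B3LYP-D3(BJ)/def2-SVP in the gas phase for the acetoxymethyl member, 54.3 kcal/mol, is lower than that for the 3-cyanophenyl member, 57.6 kcal/mol. The blind forecast of 4.0 kcal/mol for the gap by which the 3-cyanophenyl member would lie below the other, both barriers taken in electronic energy above the reactant at its lowest located minimum at ωB97M-V/def2-TZVP//B3LYP-D3(BJ)/def2-SVP in the gas phase, came out 7.3 kcal/mol too large. From one member to the other, the barrier in electronic energy above the reactant at its lowest located minimum at ωB97M-V/def2-TZVP//B3LYP-D3(BJ)/def2-SVP in the gas phase of the 3-cyanophenyl member lies 3.3 kcal/mol above that of the acetoxymethyl member. In a second comparison of the same pair, the barrier in electronic energy above the reactant at its lowest located minimum at B3LYP-D3(BJ)/def2-SVP in the gas phase for the 3-cyanophenyl member, 53.2 kcal/mol, is lower than that for the acetoxymethyl member, 54.5 kcal/mol.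

Attention now turns to the two transition states. The bond orders are of Wiberg's kind, in the IAO basis and the charges are IAO charges, at B3LYP-D3(BJ)/def2-SVP. The transition state is late in both members. The varied group stands on C4, and C1-C4 ends at that atom. The share of its change in bond order that C1-C4 has made at the transition state of the 3-cyanophenyl member, 60%, is larger than that at the transition state of the acetoxymethyl member, 43%. At the other breaking bond, O5-C3, the share of its change in bond order that O5-C3 has made at the transition state of the acetoxymethyl member, 83%, is larger than that at the transition state of the 3-cyanophenyl member, 66%. At the transition state of the acetoxymethyl member, O5-C3 is further along than C1-C4.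

The end of the step comes next, with the two sides taken as separate molecules. The reaction energy in electronic energy between the separate, relaxed molecules of the two sides at ωB97M-V/def2-TZVP//B3LYP-D3(BJ)/def2-SVP in the gas phase for the 3-cyanophenyl member, 32.6 kcal/mol, is lower than that for the acetoxymethyl member, 36.0 kcal/mol.

Back at the transition state, the reacting atoms carry charges. At C4 itself, the charge on C4 at the transition state of the acetoxymethyl member, 0.28 e, and that at the transition state of the 3-cyanophenyl member, 0.29 e, are about the same. On O5, the charge on O5 at the transition state of the 3-cyanophenyl member, -0.48 e, is more positive than that at the transition state of the acetoxymethyl member, -0.60 e. At C3, the carbonyl carbon of the ring, the charge on C3 at the transition state of the 3-cyanophenyl member, 0.50 e, is more negative than that at the transition state of the acetoxymethyl member, 0.57 e. Which of these charges goes with the barrier in this pair?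

In this pair the lower barrier in electronic energy above the reactant at its lowest located minimum at ωB97M-V/def2-TZVP//B3LYP-D3(BJ)/def2-SVP in the gas phase goes with the more positive charge on C3 at the transition state.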